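In `C/[N:2]=[C:8](\C)[O:4][c:7]1ccc(C2CC2)cc1>>C[N:2]([C:8](C)=[O:4])[c:7]1ccc(C2CC2)cc1` one bond has to be made, C7-N2, and one has to be broken, C7-O4. As drawn, from left to right, this step is a Chapman rearrangement. The starting material is an aryl imidate, in which C8 carries a methyl group and is bonded to both N2 and O4, while O4 links C8 to the benzene ring at C7. N2 carries a methyl group of its own. Both ring positions next to C7 carry hydrogen, and the position opposite C7 carries a cyclopropyl group. Both sides of the drawing have the same atoms, so the product is an isomer of the starting material. It is an amide with three carbon neighbours on N2: its methyl group, C8 and C7. O4 is now a carbonyl oxygen with C8 as its one neighbour. The O4-C8 bond rises to a double bond, and the C8-N2 bond drops to a single bond. The geometries are those optimised in the gas phase, and a solvent model enters by single-point energies on them; every barrier here is an electronic energy at B3LYP-D3(BJ)/def2-SVP; the zero of every barrier is the reactant at its lowest located minimum. This step's barrier is 41.7 kcal/mol in the gas phase and 39.6 kcal/mol in a conductor-like polarizable continuum model of acetonitrile, a shift of -2.1 kcal/mol with the change of medium. Looking at all 151 counted steps of this class, the barrier shifts by a median of -2.1 kcal/mol, in eight of ten steps by -3.5 kcal/mol to -1.1 kcal/mol; this step is one of the counted; it lies within that span. Where a further step of this class comes in, to get the barrier in the conductor-like model of acetonitrile, take 2.1 kcal/mol off the one in the gas phase, plus or minus 1.4 kcal/mol, the span's greatest distance from the median; the margin tells how well the one medium's barrier can stand in for the other's, nothing on the continuum model's accuracy; at 1.4 kcal/mol the margin is over half of the median's 2.1 kcal/mol: the rule says which way the barrier shifts rather than how far. For the step at hand, 41.7 kcal/mol less 2.1 kcal/mol gives 39.6 kcal/mol, the very value computed in the conductor-like model of acetonitrile, to the tenth; the barrier in the gas phase, left as it is, lies 2.1 kcal/mol from the value computed in the conductor-like model of acetonitrile.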